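`C[C:6]1(C)[CH:5]=[C:7](c2cccc(F)c2)[CH:8]=[CH:9][S:1]1>>C[C:6](C)=[CH:5]/[C:7](c1cccc(F)c1)=[CH:8]\[CH:9]=[S:1]`

`C[C:6]1(C)[CH:5]=[C:7](c2cc(F)cc(F)c2)[CH:8]=[CH:9][S:1]1>>C[C:6](C)=[CH:5]/[C:7](c1cc(F)cc(F)c1)=[CH:8]\[CH:9]=[S:1]`

One class holds both reactions shown: taken from left to right as drawn, either one is a six-electron ring opening of a 2H-thiopyran, in which the bond from sulfur to the saturated ring carbon breaks, to an open-chain thiocarbonyl compound with a cis middle double bond.

The 3-fluorophenyl member and the 3,5-difluorophenyl member share one skeleton and one set of bond changes. The left-hand side of each reaction is a six-membered ring of one sulfur atom and five carbon atoms. The ring runs through S1, C6, C5, C7, C8 and C9, and S1 is bonded to both C6 and C9. C6 is the saturated ring carbon and bears two methyl groups. Double bonds join C5 to C7 and C8 to C9. The right-hand side of each reaction is an open chain that runs from C6 through C5, C7, C8 and C9 to S1. The S1-C6 bond breaks, and S1 and C6 have no bond between them on the right-hand side. S1-C9 rises to a double bond, which makes S1 the sulfur of the thiocarbonyl end. C6-C5 rises to a double bond, and C7-C8 rises to a double bond. C5-C7 drops to a single bond, and C8-C9 drops to a single bond.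

The one group that is changed is the aryl group on C7. In the 3-fluorophenyl member it is a phenyl ring with one fluorine atom, meta to the ring carbon bonded to C7. In the 3,5-difluorophenyl member a second fluorine atom stands at the other meta position. On both sides of each reaction the aryl group stands on C7, an atom whose bonds change, with C5 and C8 as its neighbours in the chain. The fluorine atoms stand further off, each two ring bonds from the carbon bonded to C7.

Neither the kind of energy nor the level changes: each number is an electronic reaction energy at B3LYP-D3(BJ)/def2-SVP; lower means more negative or less positive, and a lower member is named only where the two differ by more than 1.0 kcal/mol; right-hand side less left-hand side, taken between the reactant and the product, each at its lowest located minimum: that is either member's reaction energy; the structures of reactants and products were optimised once, in the gas phase, and both media use them.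

The reaction energies in the gas phase are 14.7 kcal/mol (the 3-fluorophenyl member) and 13.2 kcal/mol (the 3,5-difluorophenyl member), so that the 3,5-difluorophenyl member lies 1.5 kcal/mol lower.

In a conductor-like polarizable continuum model of toluene, 14.1 kcal/mol is computed as the reaction energy of the 3-fluorophenyl member, 12.5 kcal/mol as that of the 3,5-difluorophenyl member: a difference of 1.6 kcal/mol, and the 3,5-difluorophenyl member lies lower.

Run the 3,5-difluorophenyl member's reaction forwards and the 3-fluorophenyl member's backwards, on paper: the energy of that exchange is the 3,5-difluorophenyl member's reaction energy less the 3-fluorophenyl member's.

Between the gas phase and the conductor-like model of toluene the shifts in reaction energy are -0.6 kcal/mol for the 3-fluorophenyl member, -0.7 kcal/mol for the 3,5-difluorophenyl member; the difference between the two changes by 0.1 kcal/mol, from -1.5 kcal/mol to -1.6 kcal/mol.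

In this class, where 222 pairs of 205 reactions are counted, the median shift of a reaction energy is 0.7 kcal/mol in size, the median change of a difference 0.3 kcal/mol; eight in ten differences change by 0.6 kcal/mol or less; for the 181 pairs that can be ranked in the gas phase, the ranking in the conductor-like model of toluene is the same in 177, reversed in none and too close to call in 4; that count includes this pair.

If a further pair from the class is to be judged, carry the difference in the gas phase over unchanged; eight times out of ten the difference in the conductor-like model of toluene lies within 0.6 kcal/mol of that; of the 181 ranked pairs the ranking survives in 177; one reaction energy alone shifts by 0.7 kcal/mol in the median, at least double the 0.3 kcal/mol of a difference; the 0.6 kcal/mol reflects how the differences scatter, not how accurate the continuum model is.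

Held against that rule, this pair's difference changes by 0.1 kcal/mol, within the rule's 0.6 kcal/mol; in the gas phase as in the conductor-like model of toluene, the lower reaction energy belongs to the 3,5-difluorophenyl member.

How often such an estimate holds was counted on some computed cases of the class; for further cases it may hold less often.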